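`C1COC([C:2](/[CH:5]=[CH:9]\[CH:1]=[CH2:4])=[O:8])O1`

One new bond has to be made here: C4-O8 forms, joining the terminal methylene carbon of the dienone to the ketone oxygen. Nothing is broken outright. The rest is a shuffle of double bonds along the chain. C4-C1 drops to a single bond, C1-C9 rises to a double bond, C9-C5 drops to a single bond, C5-C2 rises to a double bond, and C2-O8 drops to a single bond. The open-chain reactant `[CH2:4]=[CH:1]/[CH:9]=[CH:5]\[C:2](=[O:8])C1OCCO1` becomes the cyclic enol ether `[CH:9]1=[CH:1][CH2:4][O:8][C:2](C2OCCO2)=[CH:5]1`, whose new ring has six members. The dioxolane ring on C2 is carried along unchanged.

How high is the hill between the two? And which hill do we mean when the same saddle point is quoted in several kinds of energy, and from which starting point? A convention comes first: what follows is electronic energy at ωB97M-V/def2-TZVP on geometries from B3LYP-D3(BJ)/def2-SVP in the gas phase wherever nothing else is named, with each barrier counted from the reactant at its lowest located minimum.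

For the ring closure the calculation finds a 21.8 kcal/mol barrier in electronic energy above the reactant at its lowest located minimum at ωB97M-V/def2-TZVP//B3LYP-D3(BJ)/def2-SVP in the gas phase. That is the bare number, and the corrections are taken in turn.

With the vibrations of the resting molecule included, going from electronic energy to electronic energy with zero-point energy at B3LYP-D3(BJ)/def2-SVP in the gas phase moves the barrier, counted from the reactant at its lowest located minimum, by 0.2 kcal/mol, which counts as about the same. The result is a 21.9 kcal/mol barrier in electronic energy with zero-point energy above the reactant at its lowest located minimum at ωB97M-V/def2-TZVP//B3LYP-D3(BJ)/def2-SVP in the gas phase.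

The enthalpy of activation is the gap in heat content between the saddle point and the starting material, thermal energy of motion included. For this step, going from electronic energy to enthalpy at B3LYP-D3(BJ)/def2-SVP in the gas phase moves the barrier, counted from the reactant at its lowest located minimum, by 0.7 kcal/mol, which counts as about the same. This leaves a 21.0 kcal/mol barrier in enthalpy above the reactant at its lowest located minimum at ωB97M-V/def2-TZVP//B3LYP-D3(BJ)/def2-SVP in the gas phase.

What does the free energy do? Here going from electronic energy to free energy (harmonic, 1 atm) at B3LYP-D3(BJ)/def2-SVP in the gas phase raises the barrier, counted from the reactant at its lowest located minimum, by 1.7 kcal/mol. If the soft vibrations are handled by the other recipe, going from electronic energy to free energy (low modes after Grimme, 1 atm) at B3LYP-D3(BJ)/def2-SVP in the gas phase raises the barrier, counted from the reactant at its lowest located minimum, by 1.2 kcal/mol, and the computed value is a 23.0 kcal/mol barrier in free energy (low modes after Grimme, 1 atm) above the reactant at its lowest located minimum at ωB97M-V/def2-TZVP//B3LYP-D3(BJ)/def2-SVP in the gas phase.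

Then there is the starting point of the count. The reactant is a floppy chain, and the path from the saddle point back toward the reactant ends in a minimum of its own. Counted from there, the ring closure has a 15.8 kcal/mol barrier in electronic energy above the minimum at the reactant end of the path at ωB97M-V/def2-TZVP//B3LYP-D3(BJ)/def2-SVP in the gas phase.

Last comes the standard state. One molecule goes in and one comes out. Quoted for the other standard state, the step shows a 23.5 kcal/mol barrier in free energy (harmonic, 1 M) above the reactant at its lowest located minimum at ωB97M-V/def2-TZVP//B3LYP-D3(BJ)/def2-SVP in the gas phase.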